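What changes between the two sides of `CC(C)C1([S@@H+:4][SiH2-:9])CC1>>CC(C)C1([S:4][SiH3:9])CC1`? Si9-H4 has to form and S4-H4 has to break. The step drawn here, read from left to right, is a shift of a hydrogen from sulfur to silicon in the Lewis adduct of a silylene with a single thiol molecule, the second half of the insertion into the S-H bond, computed in the gas phase. The left side is one molecule with two opposite formal charges, a plus on S4 and a minus on Si9, and a net charge of zero. Its skeleton is a cyclopropane ring with an isopropyl group and S4 on the same ring carbon. S4 has three bonds in this drawing, one of them to H4, and it is drawn as a stereocentre. Si9 also has three bonds on the left side and bears two hydrogens. The right side is again one molecule, a neutral sulfide with a silyl group on sulfur, and no atom in it carries a formal charge. S4 has two bonds there and is no stereocentre. Si9 has four bonds there and bears three hydrogens, the former H4 among them.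

The geometries, the harmonic frequencies and the energies all come from one level, B3LYP-D3(BJ)/def2-SVP in the gas phase; throughout this class one molecule becomes another; for both reaction energies the reactant side's energy is taken off the product side's: a difference between the reactant and the product, each at its lowest located minimum; ideal gases, 1 atm for each species, 298.15 K: so the free energies are defined; the entropy term is the step's change of entropy times minus the temperature, and entropy that is lost gives that term a plus sign. The correction of this step is +2.3 kcal/mol: its reaction energy is -43.8 kcal/mol in electronic energy and -41.5 kcal/mol in free energy. As many molecules come out as went in, so free motion is neither won nor lost to speak of: the entropy term alone comes to +1.6 kcal/mol; beside the entropy term stands +0.7 kcal/mol of zero-point energy and thermal enthalpy. Over 17,607 computed steps of every class in which one molecule becomes another (up to 26 non-hydrogen atoms), the corrections have their median at +0.1 kcal/mol; -1.6 kcal/mol to +3.1 kcal/mol holds four in five; so the rule by the count of molecules reads, for a step of no known class: its electronic reaction energy unchanged, with 3.0 kcal/mol as the margin. For the 141 steps counted in this class alone the correction has a median of +1.3 kcal/mol and spans +0.5 kcal/mol to +2.2 kcal/mol in four cases of five; this step's own correction lies over that range. The reaction energy in free energy of a further step of this class is estimated as its electronic reaction energy plus 1.3 kcal/mol, the margin being 0.9 kcal/mol, that range's farthest reach from its median, which covers at least four in five of the counted steps; what the margin covers is the correction's spread, not the error of a reaction energy; a class whose margin is over half of its median (0.9 kcal/mol on 1.3 kcal/mol) settles the correction's sign in four cases of five and leaves its size between +0.5 kcal/mol and +2.2 kcal/mol: the sign carries over, the amount does not. This step by the count of molecules: -43.8 kcal/mol unchanged, against -41.5 kcal/mol from the calculation, a gap of 2.3 kcal/mol, inside the count's margin of 3.0 kcal/mol. Worked with the class's median, -43.8 kcal/mol plus 1.3 kcal/mol comes to -42.5 kcal/mol, which lies 1.0 kcal/mol from the computed -41.5 kcal/mol, outside the class's margin of 0.9 kcal/mol; the nearer estimate is the class's.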